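`F[C@H:2]1[CH2:8][CH:7]=[N:9]1`

Bonds to make and break, by label: C8-C2 breaks, C8-C7 rises to a double bond, N9-C2 rises to a double bond, and C7-N9 drops to a single bond. That is one bond broken and three changing order, and no new pair of atoms gets joined. The whole step as drawn: `F[C@H:2]1[CH2:8][CH:7]=[N:9]1>>F/[CH:2]=[N:9]\[CH:7]=[CH2:8]`.

The reactant, `F[C@H:2]1[CH2:8][CH:7]=[N:9]1`, is a four-membered ring of three carbons and one nitrogen. Going round it: C2, C8, C7, N9, and back to C2. C2 is the saturated carbon on nitrogen. It carries the fluorine and one hydrogen and is a stereocentre as drawn. C8 is a methylene carbon bonded to C2 and C7. C7 carries one hydrogen and is double-bonded to N9, which carries no hydrogen. The fluorine is the only substituent on the ring, and it sits directly on C2, one end of the bond that breaks.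

The product, `F/[CH:2]=[N:9]\[CH:7]=[CH2:8]`, has no ring. It is an open chain, C2, N9, C7, C8 in that order, with the nitrogen inside the chain. The fluorine stays on C2, along with its hydrogen, so one chain end is a carbon bearing fluorine, and C2 is no stereocentre in the product. C8 is the other chain end, a methylene carbon with both its hydrogens. C7 keeps its one hydrogen and links N9 to C8, which makes the group on nitrogen a vinyl group. As drawn, the fluorine and C7 lie on the same side of the double bond between C2 and N9, the (Z) form. Reactant and product contain the same atoms.

This reaction's class has a card, which rests on 44 reactions of our own computing; each is, as drawn, a four-electron ring opening of a 1-azetine, and has a path that joins its two ends; all of them are computed here along the path that forms the new carbon-nitrogen double bond in the (Z) form, and start from a 1-azetine with a group at position 4, the saturated carbon on nitrogen. A barrier counts from the minimum at the reactant end of the path; all energies are electronic, at ωB97M-V/def2-TZVP//B3LYP-D3(BJ)/def2-SVP in the gas phase. From 35.7 kcal/mol to 42.9 kcal/mol run the middle eight tenths of the card's barriers; the median of all is 39.2 kcal/mol. Tried on its own members, each left out in turn, the median of the others misses the calculated barrier by 1.9 kcal/mol on the mean; 68% of these estimates lie within two kcal/mol. This reaction's own estimate, made without it, is 39.2 kcal/mol. Its calculated barrier is 43.7 kcal/mol. This barrier lies over the upper end of the span in which eight of ten of the card's barriers lie. The estimate came out 4.5 kcal/mol too low, a miss larger than the card's mean error of 1.9 kcal/mol. At the saddle point, C8-C2: between 2.13 Å and 2.17 Å in eight of ten of the card's reactions, 2.16 Å by the card's estimate, 2.12 Å in the calculation. By how far its bonds have changed, this is a central transition state.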